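Two methyl groups sit on the carbon of `CC(C)=N`, and the carbon of `C=O` bears an oxygen and two hydrogens; the reaction as drawn is `C[C:9](C)=[NH:1].O=[CH2:5]>>C[CH:9](C)[NH:1][CH:5]=O`. What changes in this step is this: a carbon-hydrogen bond forms, a carbon-nitrogen bond forms, a carbon-hydrogen bond breaks and a carbon-nitrogen double bond becomes a single bond; the class of this step holds steps that start from two molecules, taken from a public data set and computed anew, that share one pattern of such changes with it. In the steps of one class the same bonds change and the same ones share an atom; the members have at most 9 non-hydrogen atoms.

One partner is the imine of acetone, in which C9 is joined to N1 by a double bond and N1 bears one hydrogen. The other is formaldehyde, whose carbon C5 holds H5, a second hydrogen and a double bond to oxygen. Three atoms of the drawing carry the whole change, along with the hydrogen H5. The C5-H5 bond breaks, and H5 ends up on the imine carbon as the C9-H5 bond forms. C5 and C9 are two carbons in separate molecules, and N1 is the atom that comes to link them: the N1-C5 bond forms, and the C9-N1 bond drops to a single bond. At the saddle point the reacting atoms C9, N1, C5 and H5 form a ring of four atoms. In the product, `C[CH:9](C)[NH:1][CH:5]=O`, C9 now bears the former H5, N1 and its two methyl groups, an isopropyl group on nitrogen. N1 now bears C9, C5 and its hydrogen, and C5 bears N1, the oxygen and one hydrogen, a formyl group that makes the product an amide.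

One level throughout, B3LYP-D3(BJ)/def2-SVP, geometries and harmonic frequencies included; 298.15 K, ideal gases at 1 atm each; in this class two molecules meet at the saddle point; each barrier is taken from the separated molecules. To the electronic barrier are added the changes in zero-point energy and thermal enthalpy and the entropy term, which is minus the temperature times the change in entropy. This step's barrier is 39.8 kcal/mol in electronic energy and 52.3 kcal/mol in free energy: a correction of +12.5 kcal/mol. +12.8 kcal/mol is the entropy term by itself: where two molecules moved and turned freely, one unit does so at the saddle point, and the rest has become vibration. Over 31 counted steps of the class: a median correction of +11.3 kcal/mol, +10.3 kcal/mol to +13.1 kcal/mol for four in five; this step's correction lies inside that range. The rule to carry over: electronic barrier plus 11.3 kcal/mol gives the barrier in free energy, within 1.8 kcal/mol for at least four in five counted steps. This step's own sum, 51.1 kcal/mol, misses the computed 52.3 kcal/mol by 1.2 kcal/mol: inside the margin.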